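We start at the board with the ring of five reacting atoms in `C[C:3](=[CH2:6])[CH2:1][O:7][S@@:4](=O)c1ccncc1>>C[C:3]([CH2:6][S:4](=O)(c1ccncc1)=[O:7])=[CH2:1]`: C6, C3, C1, O7 and S4. On the left, C6 is doubly bonded to C3, C3 holds C1, C1 holds O7, and O7 holds S4. S4 also carries a second oxygen and a pyridine ring, and C3 carries a methyl group; these stay outside the ring. Reading across the arrow, we see that C6-S4 forms and C1-O7 breaks. C6-C3 drops to a single bond, C3-C1 rises to a double bond, and O7-S4 rises to a double bond.

The step drawn here, read from left to right, is a [2,3] rearrangement of an allyl sulfinate to an allyl sulfone.

That gives us some questions for the board. How high is the saddle point? How does its height change with the kind of energy we quote? From where do we count it? And where does the step end?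

Let us fix our convention: here the level is ωB97M-V/def2-TZVP//B3LYP-D3(BJ)/def2-SVP in the gas phase, energies are told in electronic energy and a barrier is measured from the reactant at its lowest located minimum, save where something else is named. Our starting number for the saddle point is a barrier of 37.3 kcal/mol at ωB97M-V/def2-TZVP//B3LYP-D3(BJ)/def2-SVP in the gas phase, in electronic energy, above the reactant at its lowest located minimum. Now we walk through the kinds of energy, one at a time. With zero-point energy included, we have a barrier of 35.9 kcal/mol at ωB97M-V/def2-TZVP//B3LYP-D3(BJ)/def2-SVP in the gas phase, in electronic energy with zero-point energy, above the reactant at its lowest located minimum.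

The enthalpy of activation is the enthalpy difference between the saddle point and the reactant: the electronic energy difference with the thermal terms for vibration, rotation and translation and the pressure-volume term included. For this step we write down a barrier of 35.8 kcal/mol at ωB97M-V/def2-TZVP//B3LYP-D3(BJ)/def2-SVP in the gas phase, in enthalpy, above the reactant at its lowest located minimum.

Free energy is next on the board, with a barrier of 36.0 kcal/mol at ωB97M-V/def2-TZVP//B3LYP-D3(BJ)/def2-SVP in the gas phase, in free energy (harmonic, 1 atm), above the reactant at its lowest located minimum. Treating the low modes differently, we reach a barrier of 36.0 kcal/mol at ωB97M-V/def2-TZVP//B3LYP-D3(BJ)/def2-SVP in the gas phase, in free energy (low modes after Grimme, 1 atm), above the reactant at its lowest located minimum. Changing the standard state instead, we reach a barrier of 36.0 kcal/mol at ωB97M-V/def2-TZVP//B3LYP-D3(BJ)/def2-SVP in the gas phase, in free energy (harmonic, 1 M), above the reactant at its lowest located minimum. With both treatments combined, we arrive at a barrier of 36.0 kcal/mol at ωB97M-V/def2-TZVP//B3LYP-D3(BJ)/def2-SVP in the gas phase, in free energy (low modes after Grimme, 1 M), above the reactant at its lowest located minimum.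

Let us pause on the level that supplied the geometries and take the same kinds of energy there as shifts. At B3LYP-D3(BJ)/def2-SVP in the gas phase, electronic energy with zero-point energy in place of electronic energy lowers the barrier, counted from the reactant at its lowest located minimum, by 1.4 kcal/mol. At B3LYP-D3(BJ)/def2-SVP in the gas phase, enthalpy in place of electronic energy lowers the barrier, counted from the reactant at its lowest located minimum, by 1.5 kcal/mol. At B3LYP-D3(BJ)/def2-SVP in the gas phase, free energy (harmonic, 1 atm) in place of electronic energy lowers the barrier, counted from the reactant at its lowest located minimum, by 1.3 kcal/mol.

From where do we count? Until now, our zero has been the reactant at its lowest located minimum. The minimum at the reactant end of the path is a starting point of its own, and counting from there we find a barrier of 36.0 kcal/mol at ωB97M-V/def2-TZVP//B3LYP-D3(BJ)/def2-SVP in the gas phase, in electronic energy, above the minimum at the reactant end of the path.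

Where does the step lead? The step has a reaction energy of 2.3 kcal/mol at B3LYP-D3(BJ)/def2-SVP in the gas phase, in electronic energy, between the minima at the two ends of the path. It also has a reaction energy of -11.6 kcal/mol at ωB97M-V/def2-TZVP//B3LYP-D3(BJ)/def2-SVP in the gas phase, in electronic energy, between the minima at the two ends of the path.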